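Student: When someone quotes "the barrier" for this allylation, which number do they mean?

Tutor: Start with the two molecules, `C1CO[B:3]([CH2:6][CH:9]=[CH2:7])O1` and `C1CC1[CH:5]=[O:8]`. B3 sits in a five-membered ring between two oxygen atoms and carries the allyl chain through C6. C9 is the middle carbon of that chain and C7 its free methylene end. On the other molecule, C5 is the aldehyde carbon, joined to O8 and to a cyclopropyl ring. To reach `C1CO[B:3]([O:8][C@@H:5](C2CC2)[CH2:7][CH:9]=[CH2:6])O1`, C7-C5 forms, B3-O8 forms and C6-B3 breaks. C9-C6 rises to a double bond, while C7-C9 drops to a single bond and O8-C5 drops to a single bond. At the transition state the reacting atoms form a ring of six atoms, a chair.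

A forecaster who saw only the structures expected a strongly favourable reaction energy, since a boron-oxygen bond and a carbon-carbon bond would replace a carbon-boron bond and the carbonyl pi bond. The forecaster reasoned that the two ring oxygens weaken the acidity of boron, and that this should push the barrier up. It thought the cyclopropyl group would reduce the electrophilicity of the aldehyde carbon slightly.

Now to energies, and a convention comes with them: what follows is electronic energy at ωB97M-V/def2-TZVP on geometries from B3LYP-D3(BJ)/def2-SVP in the gas phase wherever nothing else is named, with each barrier counted from the separated molecules. For the saddle point the calculation finds a barrier of 5.7 kcal/mol in electronic energy above the separated molecules at ωB97M-V/def2-TZVP//B3LYP-D3(BJ)/def2-SVP in the gas phase. On the height of the climb, the blind forecast of 18.0 kcal/mol for the barrier in electronic energy above the separated molecules at ωB97M-V/def2-TZVP//B3LYP-D3(BJ)/def2-SVP in the gas phase came out 12.3 kcal/mol too high. The product side lies at a reaction energy of -39.2 kcal/mol in electronic energy between the separate, relaxed molecules of the two sides at ωB97M-V/def2-TZVP//B3LYP-D3(BJ)/def2-SVP in the gas phase. The blind forecast of -28.0 kcal/mol for the reaction energy in electronic energy between the separate, relaxed molecules of the two sides at ωB97M-V/def2-TZVP//B3LYP-D3(BJ)/def2-SVP in the gas phase came out 11.2 kcal/mol too high.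

That was one kind of energy. Adding zero-point energy leads to a barrier of 7.7 kcal/mol in electronic energy with zero-point energy above the separated molecules at ωB97M-V/def2-TZVP//B3LYP-D3(BJ)/def2-SVP in the gas phase. The enthalpy version is a barrier of 6.3 kcal/mol in enthalpy above the separated molecules at ωB97M-V/def2-TZVP//B3LYP-D3(BJ)/def2-SVP in the gas phase. With the harmonic free energy the same saddle point has a barrier of 23.3 kcal/mol in free energy (harmonic, 1 atm) above the separated molecules at ωB97M-V/def2-TZVP//B3LYP-D3(BJ)/def2-SVP in the gas phase. The treatment of low modes after Grimme places each vibration's entropy between that of a harmonic oscillator and that of a free rotor, closer to the rotor the softer the vibration, while zero-point energy and enthalpy stay harmonic. Treated that way, the result is a barrier of 22.7 kcal/mol in free energy (low modes after Grimme, 1 atm) above the separated molecules at ωB97M-V/def2-TZVP//B3LYP-D3(BJ)/def2-SVP in the gas phase. Changing the standard state as well yields a barrier of 20.8 kcal/mol in free energy (low modes after Grimme, 1 M) above the separated molecules at ωB97M-V/def2-TZVP//B3LYP-D3(BJ)/def2-SVP in the gas phase.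

The level of theory is the remaining choice: keeping the structures of the saddle point and of the minima on both sides as B3LYP-D3(BJ)/def2-SVP gave them, the barrier in electronic energy above the separated molecules in the gas phase is 0.8 kcal/mol at B3LYP-D3(BJ)/def2-SVP, 8.3 kcal/mol at ωB97X-D/6-311+G(d,p), 3.7 kcal/mol at ωB97X-D/def2-SVP and 5.7 kcal/mol at ωB97M-V/def2-TZVP.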